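Start with what sits around the reacting atoms. In `C=CC[N+:4](=[CH2:8])[O-:3]` the methylene carbon C8 is doubly bonded to N4, which carries a formal positive charge, an allyl group and the negatively charged oxygen O3. In `CC(=O)N[CH:6]=[CH2:1]` the alkene C6-C1 has the acetamide nitrogen on C6, while C1 is a plain methylene end. The product `C=CC[N:4]1[CH2:8][C@H:6](NC(C)=O)[CH2:1][O:3]1` is a saturated ring of five atoms. To get there, C8-C6 forms and O3-C1 forms, C8-N4 drops to a single bond and C6-C1 drops to a single bond. At the saddle point the reacting atoms form a ring of five atoms, and the approach is exo.

How high is the climb, and how does the answer depend on the way it is quoted? A convention is needed at this point: unless something else is named, an energy here is an electronic energy at ωB97M-V/def2-TZVP on geometries from B3LYP-D3(BJ)/def2-SVP in the gas phase, and a barrier is counted from the separated molecules. On that footing the step has a barrier of 14.4 kcal/mol in electronic energy above the separated molecules at ωB97M-V/def2-TZVP//B3LYP-D3(BJ)/def2-SVP in the gas phase.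

Now the kind of energy, one correction at a time. With the vibrations in their ground state counted in, going from electronic energy to electronic energy with zero-point energy at B3LYP-D3(BJ)/def2-SVP in the gas phase raises the barrier, counted from the separated molecules, by 1.4 kcal/mol. Next, going from electronic energy to enthalpy at B3LYP-D3(BJ)/def2-SVP in the gas phase moves the barrier, counted from the separated molecules, by 0.8 kcal/mol, which counts as about the same. The following move is to free energy, where going from electronic energy to free energy (harmonic, 1 atm) at B3LYP-D3(BJ)/def2-SVP in the gas phase raises the barrier, counted from the separated molecules, by 14.5 kcal/mol, and the saddle point then stands at a barrier of 28.9 kcal/mol in free energy (harmonic, 1 atm) above the separated molecules at ωB97M-V/def2-TZVP//B3LYP-D3(BJ)/def2-SVP in the gas phase.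

Soft vibrations can be handled differently. In the treatment after Grimme, the entropy of each vibration is placed between that of a harmonic oscillator and that of a free rotor, closer to the rotor the softer the vibration is, while zero-point energy and enthalpy stay harmonic. Handled this way, the calculation yields a barrier of 29.6 kcal/mol in free energy (low modes after Grimme, 1 atm) above the separated molecules at ωB97M-V/def2-TZVP//B3LYP-D3(BJ)/def2-SVP in the gas phase. Changing the standard state as well leads to a barrier of 27.7 kcal/mol in free energy (low modes after Grimme, 1 M) above the separated molecules at ωB97M-V/def2-TZVP//B3LYP-D3(BJ)/def2-SVP in the gas phase.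

What do other levels make of the same geometries? Side by side, with the saddle point and the minima on both sides kept as optimised at B3LYP-D3(BJ)/def2-SVP, the barrier in electronic energy above the separated molecules in the gas phase comes to 10.3 kcal/mol at B3LYP-D3(BJ)/def2-SVP, 15.1 kcal/mol at M06-2X/def2-TZVP, 8.8 kcal/mol at PBE0-D3(BJ)/def2-SVP and 14.4 kcal/mol at ωB97M-V/def2-TZVP. Against the geometry's own level, going from B3LYP-D3(BJ)/def2-SVP to M06-2X/def2-TZVP//B3LYP-D3(BJ)/def2-SVP, in electronic energy in the gas phase, raises the barrier, counted from the separated molecules, by 4.8 kcal/mol. In the other direction, going from B3LYP-D3(BJ)/def2-SVP to PBE0-D3(BJ)/def2-SVP//B3LYP-D3(BJ)/def2-SVP, in electronic energy in the gas phase, lowers the barrier, counted from the separated molecules, by 1.5 kcal/mol.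

For a chemist thinking in concentrations, the remaining figure is a barrier of 27.0 kcal/mol in free energy (harmonic, 1 M) above the separated molecules at ωB97M-V/def2-TZVP//B3LYP-D3(BJ)/def2-SVP in the gas phase.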